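The bonds to be made and broken are read by their atom labels from the reaction as drawn: `C[C:1](C)=[O+:6][O-:5].N#Cc1cccc(C[OH:2])c1>>C[C:1](C)([O:6][OH:5])[O:2]Cc1cccc(C#N)c1`. The step drawn here, read from left to right, is an addition of the O-H bond of a single water or alcohol molecule across a carbonyl oxide, computed in the gas phase. Two bonds have to be made, C1-O2 and O5-H2, and one has to be broken, O2-H2.

On the left stands `C[C:1](C)=[O+:6][O-:5]`, the carbonyl oxide of acetone, a chain of three heavy atoms running C1, O6, O5. C1 carries two methyl groups and is drawn with a double bond to O6. O6 bears a formal plus charge and O5 a formal minus charge. The other molecule on the left is `N#Cc1cccc(C[OH:2])c1`, a benzyl alcohol. Its O2 carries H2 and is attached to a methylene group on the benzene ring, and the ring has a cyano group meta to that methylene.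

On the right stands a single molecule, `C[C:1](C)([O:6][OH:5])[O:2]Cc1cccc(C#N)c1`, which holds every atom of both starting molecules. The new C1-O2 bond joins the benzyl alcohol's oxygen to one end of the chain, and the new O5-H2 bond places its hydrogen on the other end. C1-O6 drops to a single bond, which leaves C1 with two oxygen atoms and its two methyl groups. O5 now ends in a hydroperoxy group, and neither O5 nor O6 carries a formal charge on this side.

In this class two molecules become one; energies, geometries and harmonic frequencies alike come from B3LYP-D3(BJ)/def2-SVP, gas phase; a reaction energy here is the product side's energy less the reactant side's, taken between the separate, relaxed molecules of the two sides. This step's reaction energy: -43.8 kcal/mol in electronic energy, -40.9 kcal/mol with zero-point energy; the correction is +2.9 kcal/mol. Joining two molecules into one turns part of their free motion into vibrations; each vibration holds zero-point energy even at absolute zero, and the product side carries more of that energy. Across all classes, over 22,029 computed steps in which two molecules become one (none larger than 28 non-hydrogen atoms), the median correction is +4.5 kcal/mol, four in five from +3.4 kcal/mol to +5.6 kcal/mol; so a step of no known class is estimated by its electronic reaction energy plus 4.5 kcal/mol, with 1.1 kcal/mol as the margin. That count is mostly of cycloadditions, though, and a whole class of any kind can lie outside its margin. Narrowed to this class (95 counted steps) the median correction is +3.7 kcal/mol and four in five fall between +2.9 kcal/mol and +4.9 kcal/mol; the step told here stands at the lower end of that range. To estimate the reaction energy with zero-point energy of a further step of this class, add 3.7 kcal/mol to its electronic reaction energy and allow 1.2 kcal/mol (how far that range reaches from its median); it is the correction's spread that the margin measures: how accurate the reaction energy is at this level is another matter. Here the rule by the count of molecules yields -39.3 kcal/mol and the calculation -40.9 kcal/mol: a gap of 1.6 kcal/mol, outside that rule's margin of 1.1 kcal/mol. With the class's median instead, -43.8 kcal/mol plus 3.7 kcal/mol makes -40.1 kcal/mol, 0.8 kcal/mol away from the computed -40.9 kcal/mol, inside the class's margin of 1.2 kcal/mol; of the two the class's rule lands nearer.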